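`CC(=O)c1ccc([C@H:6]2[CH2:5][C:2](C(F)(F)F)=[N:7]2)cc1`

Notes for later, on this ring. The four-membered ring runs C6, C5, C2, N7 and back to C6, with a double bond between C2 and N7. C2 carries the trifluoromethyl group. C6 carries one hydrogen and a benzene ring, and that benzene ring has an acetyl group para to C6. C5 is a plain methylene sitting between C6 and C2. N7 bears no substituent. C6 is a stereocentre as drawn.

Written out, the step is `CC(=O)c1ccc([C@H:6]2[CH2:5][C:2](C(F)(F)F)=[N:7]2)cc1>>CC(=O)c1ccc(/[CH:6]=[N:7]\[C:2](C(F)(F)F)=[CH2:5])cc1`.

As drawn, from left to right, this step is a four-electron ring opening of a 1-azetine.

Reading across the arrow: C5-C6 breaks, so the ring is gone on the right. C5-C2 rises to a double bond, N7-C6 rises to a double bond, and C2-N7 drops to a single bond. The right side is an open chain running C6, N7, C2, C5. C5 is now a terminal methylene on C2, and C6 has lost its stereocentre. The acetyl group, the benzene ring and the trifluoromethyl group are drawn alike on both sides. One molecule goes in, one comes out, with the same atoms.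

Conventions for these notes: energies are given in electronic energy at B3LYP-D3(BJ)/def2-SVP in the gas phase, unless something else is named, and a barrier is counted from the minimum at the reactant end of the path. Also, by bond order is meant the Wiberg bond order in the IAO basis, by charge the IAO charge.

The bond to watch is C5-C6, the link between the ring methylene and the carbon with the benzene ring. In the calculation, at 25% of the stretch of the path in which the bonds change the electronic energy at B3LYP-D3(BJ)/def2-SVP in the gas phase is 27.3 kcal/mol above the minimum at the reactant end of the path, with C5-C6 at 1.97 Å (bond order 0.76).

Where does the transition state lie? The transition state comes at 44% of the stretch of the path in which the bonds change.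

How high is that saddle point? The climb comes out as a 33.4 kcal/mol barrier in electronic energy above the minimum at the reactant end of the path at B3LYP-D3(BJ)/def2-SVP in the gas phase, next to a 39.0 kcal/mol barrier in electronic energy above the minimum at the reactant end of the path at ωB97M-V/def2-TZVP//B3LYP-D3(BJ)/def2-SVP in the gas phase.

How far has the bond change come at that saddle point? Judged by how far the bond change has come at the transition state, 48% (under 40% early, over 60% late), the transition state is central; the per cent of the stretch says where it lies on the way, which is another measure.

Along the path the bonds change in one stage.

Back to C5-C6, with C2 and N7 kept in view as the pair drawn double in the ring. Next, at 49% of the stretch of the path in which the bonds change the electronic energy at B3LYP-D3(BJ)/def2-SVP in the gas phase is 33.0 kcal/mol above the minimum at the reactant end of the path, with C5-C6 at 2.20 Å (bond order 0.45).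

At 49% of that stretch the path is not yet at its end: the energy there lies 42.0 kcal/mol above the minimum at the product end of the path.

For the whole step the calculation finds a reaction energy of -9.0 kcal/mol in electronic energy between the minima at the two ends of the path at B3LYP-D3(BJ)/def2-SVP in the gas phase.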